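How far along its path does the saddle point lie when this ring comes apart: `C[C:1]1=[C:7](c2cccc(C(F)(F)F)c2)[CH2:9][C:2](=O)[O:6][CH2:8]1>>C[C:1]([C:7](c1cccc(C(F)(F)F)c1)=[CH2:9])=[CH2:8].O=[C:2]=[O:6]`?

Start with the bonds that have to be made and broken: C9-C2 and C8-O6 break. C9-C7 rises to a double bond. C1-C8 rises to a double bond. O6-C2 rises to a double bond. C7-C1 drops to a single bond. As drawn, from left to right, this step is a retro-hetero-Diels-Alder loss of carbon dioxide from a 3,6-dihydro-2-pyranone to a diene.

Now read the reactant, `C[C:1]1=[C:7](c2cccc(C(F)(F)F)c2)[CH2:9][C:2](=O)[O:6][CH2:8]1`, atom by atom. Its ester ring has six members, in the order C1, C7, C9, C2, O6, C8, and back to C1. C2 is the carbonyl carbon of the ester group and carries the oxygen outside the ring. O6 is the ring oxygen of that ester group. C8 is a methylene carbon between C1 and O6, and C9 is a methylene carbon between C7 and C2. C1 and C7 are the two carbons of the ring's double bond.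

Next, what the reacting atoms bear. C1 carries a methyl group. C7 carries an aryl group, a phenyl ring with a trifluoromethyl group in the meta position. C8 and C9 each carry two hydrogens and nothing else beyond their ring neighbours.

The two bonds that break are of different kinds. C9-C2 joins a methylene carbon to the carbonyl carbon, and C8-O6 joins a methylene carbon to the ring oxygen. They stand on either side of O6-C2, so C2, O6 and the carbonyl oxygen leave the ring as one unit, carbon dioxide, `O=C=O`.

The other four ring atoms stay joined as a chain, C8, C1, C7, C9, and this chain is the backbone of the diene `[CH2:8]=[C:1](C)[C:7](=[CH2:9])c1cccc(C(F)(F)F)c1`. C8 and C9 are its two methylene ends. The methyl group stays on C1 and the aryl group stays on C7, and these two carbons now stand between the two double bonds of the diene.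

How far have C9-C2 and C8-O6 come at the saddle point?

How far a bond has come means the share that it has made of its change in Wiberg bond order between the path's two ends; energies are electronic, at B3LYP-D3(BJ)/def2-SVP, in the gas phase, counted from the minimum at the reactant end of the path. The step has a barrier of 38.0 kcal/mol and a reaction energy of -0.5 kcal/mol. At the saddle point C9-C2 measures 1.72 Å (bond order 0.66) and C8-O6 measures 2.25 Å (bond order 0.26). 52%: so far, on the mean, the two breaking bonds have come at the saddle point; over 409 steps of the class, computed alike, the median is 53%, and the middle eight tenths run from 50% to 56%: this step lies inside that span. Of these steps the half with a reaction energy of -0.4 kcal/mol or under has its saddle points at a median of 53%, the other half at 54%: within a point of each other: in this class the two halves do not part; this step is of the half with the lower reaction energies. Beside two other classes computed alike, from the most downhill on, each with its median reaction energy and the median of how far the bonds have come at its saddle points: a 1,3-dipolar cycloaddition of a nitrile imine to an alkyne, 149 steps: -107.9 kcal/mol, 15%; a loss of carbon dioxide from a beta-lactone ([2+2] cycloreversion to an alkene), 142 steps: -14.7 kcal/mol, 59%; this step's class, 409 steps: -0.4 kcal/mol, 53%. In 0 of every 100 steps of this step's class the bond that stands in C9-C2's place is further along at the saddle point than the one in C8-O6's, in 100 the other way round; in 0 the two are level or no call can be made; in this step C8-O6 is the further along. A next step of this step's class has 3 points to allow for around the class's median: eight of ten or more of its steps keep within that.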